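At the reactant end the molecule is `CC(C)[N+:4]([B-:6](F)(F)[CH2:8][CH:5]=[CH2:7])=[CH2:2]`. B6 carries two fluorines, the allyl chain through C8, and a bond to N4. N4 carries an isopropyl group and a double bond to C2, a methylene end. The formal charges are plus on N4 and minus on B6. The allyl chain runs from C8 through C5 to C7, with its double bond between C5 and C7. C7 is the free methylene end of that chain, and C2 and C7 both belong to the same molecule.

The other side of the arrow is `CC(C)[N:4]([B:6](F)F)[CH2:2][CH2:7][CH:5]=[CH2:8]`. There C2 is joined to C7, B6 carries two fluorines and N4, and the drawing has no formal charges. The step drawn here, read from left to right, is a transfer of the allyl group from boron to the imine carbon within the adduct of an allylborane with an imine, over a ring of six, giving an aminoborane. Reading the two drawings against each other, C7-C2 forms and C8-B6 breaks. C7-C5 drops to a single bond and C5-C8 rises to a double bond. N4-C2 drops to a single bond. The chain leaves boron at C8 and arrives at C2 through C7. Counted round, C2, N4, B6, C8, C5 and C7 make up the ring of six, and the transition state in the calculation is a chair.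

What the drawings leave open needs numbers. Along the way each changing bond gets a length and an order, and the bond orders are of Wiberg's kind, in the IAO basis. For energies, unless something else is named, an energy here is an electronic energy at B3LYP-D3(BJ)/def2-SVP in the gas phase and a barrier is counted from the minimum at the reactant end of the path. The path runs in one stage. The atoms to watch are C7 and C2, and the bond to watch is C8-B6. 1% of the way along the stretch of the path in which the bonds change, the electronic energy at B3LYP-D3(BJ)/def2-SVP in the gas phase lies 1.4 kcal/mol above the minimum at the reactant end of the path; C7-C2 measures 2.69 Å (bond order 0.09), C8-B6 measures 1.66 Å (0.80).

How far have C7-C2 and C8-B6 come by the transition state? Early or late is judged here by the bond orders: on average the two forming and breaking bonds have come 39% of their way at the transition state (early under 40%, late over 60%), which makes it early; the place on the way, in per cent of the stretch, is a second measure. And where along the stretch of C7-C2 and C8-B6 does the transition state lie? 41% of the stretch of the path in which the bonds change lies before the transition state. How high is the barrier on the way to joining C7 to C2? The step across C7 and C2 has a barrier that comes to 7.1 kcal/mol in electronic energy above the minimum at the reactant end of the path at B3LYP-D3(BJ)/def2-SVP in the gas phase. Recomputed with a second method on the same geometries, the step across C7 and C2 has a barrier that comes to 10.4 kcal/mol in electronic energy above the minimum at the reactant end of the path at ωB97M-V/def2-TZVP//B3LYP-D3(BJ)/def2-SVP in the gas phase.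

Beyond the transition state, C7-C2 and C8-B6 are again the bonds to watch. 97% of the way along the stretch of the path in which the bonds change, the electronic energy at B3LYP-D3(BJ)/def2-SVP in the gas phase lies 14.8 kcal/mol below the minimum at the reactant end of the path; C7-C2 measures 1.56 Å (bond order 0.96), C8-B6 measures 2.53 Å (0.08). The path goes on beyond the point at 97% of that stretch: the energy there is still 7.1 kcal/mol above the minimum at the product end of the path. The whole step has a -21.9 kcal/mol reaction energy in electronic energy between the minima at the two ends of the path at B3LYP-D3(BJ)/def2-SVP in the gas phase.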